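The 3-furyl member: `CN1[CH2:1][CH:6]=[C:4](c2ccoc2)[CH2:3]1>>Cn1[cH:1][cH:6][c:4](-c2ccoc2)[cH:3]1.[H][H]`. The hydrogen member: `CN1[CH2:1][CH:6]=[CH:4][CH2:3]1>>Cn1[cH:1][cH:6][cH:4][cH:3]1.[H][H]`. One class holds both reactions shown: taken from left to right as drawn, either one is a loss of dihydrogen from a five-membered ring (a 1,4-elimination across the ring).

Same in both members: the left-hand side is one molecule, a five-membered ring of one nitrogen and four carbons, with a methyl group on the nitrogen. C1 and C3 are the two ring carbons bonded to that nitrogen, C1 carries H1, C3 carries H3, and C6 and C4 between them share a double bond. The right-hand side is two molecules: a pyrrole ring with that methyl group on its nitrogen, and dihydrogen. The changes between the two sides are the same for both members. The bond H1-H3 is new on the right. The bonds H1-C1 and C3-H3 are gone. With the pyrrole written in alternating bonds, C1-C6 rises to a double bond, C4-C3 rises to a double bond, and C6-C4 drops to a single bond. One group is changed, the one on C4. In the 3-furyl member C4 carries a furan ring, bonded through one of its carbons; in the hydrogen member C4 carries a hydrogen. On both sides of each reaction the group sits on C4, an atom of the bonds C6-C4 and C4-C3. It is next to C3, which loses H3, and further off from C1, which loses H1, with C6 between.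

Reaction energies are ranked with their signs, the more negative being the lower, and not ranked at 1.0 kcal/mol or less apart; the structures of reactants and products were optimised once, at B3LYP-D3(BJ)/def2-SVP, and both levels use them; the reaction energies compared are electronic ones, for the gas phase; one definition serves both members: right-hand side less left-hand side, taken between the separate, relaxed molecules of the two sides. At B3LYP-D3(BJ)/def2-SVP the 3-furyl member shows a reaction energy of 5.9 kcal/mol, the hydrogen member one of 3.6 kcal/mol; the difference comes to 2.3 kcal/mol, and the lower value belongs to the hydrogen member. The reaction energies at B3LYP-D3(BJ)/def2-TZVP are 4.9 kcal/mol (the 3-furyl member) and 2.4 kcal/mol (the hydrogen member); the difference comes to 2.5 kcal/mol, and the lower value belongs to the hydrogen member. The difference, the hydrogen member's reaction energy less the 3-furyl member's, is what a formal exchange would cost or give: the hydrogen member's reaction forwards together with the 3-furyl member's backwards. The shifts from B3LYP-D3(BJ)/def2-SVP to B3LYP-D3(BJ)/def2-TZVP are -1.0 kcal/mol (the 3-furyl member) and -1.2 kcal/mol (the hydrogen member); the difference between the two changes by 0.2 kcal/mol, from -2.3 kcal/mol to -2.5 kcal/mol. For 213 pairs from 178 reactions of the class, signs aside, the median is 1.0 kcal/mol for a reaction energy's shift and 0.1 kcal/mol for a difference's change, and 0.2 kcal/mol bounds the change in eight pairs out of ten; of 88 pairs with a lower member at B3LYP-D3(BJ)/def2-SVP, that member is still the lower at B3LYP-D3(BJ)/def2-TZVP in 85, the other one in none, and the call is too close in 3; this pair was itself counted. Looking ahead to the next pair of this class, take the difference as it stands at B3LYP-D3(BJ)/def2-SVP and use that value at B3LYP-D3(BJ)/def2-TZVP: eight pairs out of ten stay within 0.2 kcal/mol; the lower member stays the lower in 85 of 88 pairs that can be ranked; one reaction energy alone shifts by 1.0 kcal/mol in the median, at least double the 0.1 kcal/mol of a difference; the counts compare one setting with the other and give no verdict on either level. Carried over unchanged, this pair's difference would be off by 0.2 kcal/mol, within the 0.2 kcal/mol allowed; at B3LYP-D3(BJ)/def2-SVP as at B3LYP-D3(BJ)/def2-TZVP, the lower reaction energy belongs to the hydrogen member.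

How often such an estimate holds was counted on some computed cases of the class; for further cases it may hold less often.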